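Student: When someone quotes "the barrier" of a step, which number do they actually mean?

Tutor: Take the bonds to be made and broken in this reaction: `C1(NC(=O)Nc2cccc(CNc3[c:5]([Cl:6])nccn3)c2)CCCC1.C1CC[NH:8]C1>>c1cnc([c:5]([NH+:8]2CCCC2)n1)NCc1cccc(NC(NC2CCCC2)=O)c1.[Cl-:6]`. C5-N8 forms and C5-Cl6 breaks. The substrate carries Cl6 on C5, a ring carbon that is also bonded to a ring nitrogen. The pyrrolidine brings N8, which bears one hydrogen. The drawing shows an attack of a neutral amine at a chlorine-bearing heteroaryl carbon.

Two questions stay open for this one saddle point. Which kind of energy is being quoted? From which zero is it counted? Each answer gives a different number, and each number is correct for what it describes, so we need to name our choice.

Let us fix a convention: the zero is the isolated molecules, with gas-phase electronic energy, where nothing else is named. Behind the energies and geometries stands OrbMol v2, a neural network potential.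

With that convention, the calculation yields a barrier of 11.5 kcal/mol, in electronic energy, above the isolated molecules. The barrier rests on a single starting conformer.

Now take the kind of energy, beginning from this bare electronic value. The next stop here is free energy, with the low modes treated after Grimme. That treatment counts each vibration as something between a plain oscillator and a free rotor, and the softer the vibration, the closer to the rotor. Free energy (Grimme's treatment of low modes, 298 K, 1 atm) in place of electronic energy lifts the barrier from the separated molecules by 15.4 kcal/mol. Read that way, this step has a barrier of 26.9 kcal/mol, in free energy, above the separated molecules.

Next comes the zero itself. The substrate and the pyrrolidine are two molecules, and the count can begin from either of two zeros. Counting from the complex of the two partners instead of the isolated molecules adds 12.9 kcal/mol to the electronic barrier. The second zero carries a barrier of 24.4 kcal/mol, in electronic energy, above the two partners' complex. In free energy, it carries a barrier of 25.1 kcal/mol, in free energy, above the two partners' complex.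

Where does the step go? In the products, N8 is bonded to C5 and carries a positive formal charge, and Cl6 is a chloride anion. The step has a -17.0 kcal/mol reaction energy, in electronic energy, between the two end minima, with the products together as an ion pair (from the complex, not from the separate molecules). The potential was fitted to ωB97M-V in def2-TZVPD. One shift fitted to DFT on like steps lowered the energy of the saddle point by three tenths of a kcal/mol.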